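Question: in `C[N+:5]([C-:9](c1cc(F)cc(F)c1)[CH:7]=[CH2:1])=[CH2:3]>>C[N:5]1[C:9](c2cc(F)cc(F)c2)=[CH:7][CH2:1][CH2:3]1`, which bonds change, and what barrier does the step have at each of two levels of theory?

The one bond to be made is C3-C1, and no bond is broken outright. Three further bonds change order: C9-C7 rises to a double bond, N5-C3 drops to a single bond, and C7-C1 drops to a single bond.

As drawn, from left to right, this step is a 1,5-electrocyclisation of a C-vinyl azomethine ylide.

In the reactant, N5 carries the formal positive charge and its neighbour C9 the formal negative charge. N5 has three carbon neighbours: a methyl group, which stands outside the bond changes; the methylene end C3, joined to N5 by a double bond; and C9, joined to N5 by a single bond. Besides N5, C9 bears two carbon groups. One is a difluorophenyl group, whose two fluorine atoms both stand meta to the ring carbon attached to C9. The other is the vinyl group, made up of C7, which carries one hydrogen, and the methylene end C1. A chain of five atoms thus runs C3, N5, C9, C7, C1, and C3 and C1 are its two ends. No hydrogen atom changes place in this step.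

The new bond joins those two ends, so the product holds a new five-membered ring and has no formal charges. In that ring, N5 keeps its methyl group, C9 keeps the difluorophenyl group, and C1 and C3 are now adjacent methylene groups.

Barriers from the reactant at its lowest located minimum, in electronic energy, in the gas phase, on geometries optimised at B3LYP-D3(BJ)/def2-SVP.

The barrier of this step: 10.7 kcal/mol at B3LYP/def2-SVP; 10.7 kcal/mol at B3LYP-D3(BJ)/def2-SVP; the move, 0.0 kcal/mol.

The class's own record, 93 steps computed alike: a median move of -0.5 kcal/mol, eight of ten from -1.0 kcal/mol to +0.1 kcal/mol: this step lies inside that span.

Between B3LYP/def2-SVP and B3LYP-D3(BJ)/def2-SVP the class's median move is small, -0.5 kcal/mol: on a next step of this class computed alike it is the allowance that counts: 0.6 kcal/mol around the barrier at B3LYP/def2-SVP with the median added, as in eight of ten or more of these steps.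

On this step itself 10.7 kcal/mol with the median added gives 10.2 kcal/mol, 0.5 kcal/mol from the 10.7 kcal/mol at B3LYP-D3(BJ)/def2-SVP: within that allowance; with nothing added the two barriers lie 0.0 kcal/mol apart; this step is itself among the 93 steps counted.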